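Let us start with the groups around the reacting atoms in `O=[N+]([O-])c1cccc(/[CH:4]=[S+:7]/[O-:2])c1.FC(F)(F)[C:1]#[CH:6]>>O=[N+]([O-])c1cccc([C@@H:4]2[S:7][O:2][CH:6]=[C:1]2C(F)(F)F)c1`. C4 carries one hydrogen and an aromatic ring with a nitro group on it, and it is double-bonded to S7. S7 bears the positive formal charge and O2 the negative one. On the alkyne, C1 carries the trifluoromethyl group and C6 carries a hydrogen. Reading across the arrow, we see that C4-C1 forms and that O2-C6 forms. C4-S7 drops to a single bond, and C1-C6 stands as a double bond on the right. The product is a ring of five atoms.

The step drawn here, read from left to right, is a 1,3-dipolar cycloaddition of a sulfine (a thiocarbonyl oxide) to an alkyne.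

So what are we asking? How high is the saddle point on this path? High above what, exactly? What becomes of the number when we count from another starting point? And what becomes of it when the same geometries go to another level of theory?

We fix our convention now: energies are given in electronic energy at ωB97M-V/def2-TZVP//B3LYP-D3(BJ)/def2-SVP in the gas phase, unless something else is named, and a barrier is counted from the separated molecules. On that footing the calculation gives a barrier in electronic energy above the separated molecules at ωB97M-V/def2-TZVP//B3LYP-D3(BJ)/def2-SVP in the gas phase that comes to 14.6 kcal/mol.

Now the starting point of the count. The two partners also form a complex, and that minimum is a second zero. Taken from there, the count yields a barrier in electronic energy above the complex of the two partners at ωB97M-V/def2-TZVP//B3LYP-D3(BJ)/def2-SVP in the gas phase that comes to 20.4 kcal/mol. How far apart do the two zeros lie at the level of the geometries themselves? Counted from the complex of the two partners the barrier in electronic energy at B3LYP-D3(BJ)/def2-SVP in the gas phase is 9.2 kcal/mol higher than counted from the separated molecules. Keep basis-set superposition in mind: with a double-zeta basis, partners that sit close use each other's basis functions, so the complex and the saddle point both come out a few kcal/mol too low relative to the separated molecules.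

Next we keep the geometries and change only the level of theory. On the geometries optimised at B3LYP-D3(BJ)/def2-SVP, the saddle point's and those of the minima on both sides, the barrier in electronic energy above the separated molecules in the gas phase comes to 4.5 kcal/mol at B3LYP-D3(BJ)/def2-SVP, 13.2 kcal/mol at B3LYP/6-31G(d), 12.4 kcal/mol at PBE0-D3(BJ)/def2-TZVP and 14.6 kcal/mol at ωB97M-V/def2-TZVP. What does each step away from the level of the geometries amount to? In electronic energy in the gas phase, the change from B3LYP-D3(BJ)/def2-SVP to B3LYP/6-31G(d)//B3LYP-D3(BJ)/def2-SVP raises the barrier, counted from the separated molecules, by 8.7 kcal/mol. Likewise, in electronic energy in the gas phase, the change from B3LYP-D3(BJ)/def2-SVP to PBE0-D3(BJ)/def2-TZVP//B3LYP-D3(BJ)/def2-SVP raises the barrier, counted from the separated molecules, by 7.9 kcal/mol.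

Where does the step lead? The path ends with a -54.4 kcal/mol reaction energy in electronic energy between the minima at the two ends of the path at ωB97M-V/def2-TZVP//B3LYP-D3(BJ)/def2-SVP in the gas phase. We also have a -61.8 kcal/mol reaction energy in electronic energy between the minima at the two ends of the path at B3LYP-D3(BJ)/def2-SVP in the gas phase.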